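The bonds to be made and broken are read from the drawing, `O=C1[C@@H](CCCCN1CC(N(c1[c:6]c(ccc1Cl)CN)C[CH:1]=[CH2:3])=O)NC(=O)c1ccc(cc1)-c1ccccc1>>C1CCN(CC(=O)N2c3c(Cl)ccc(CN)[c:6]3[CH2:3][CH:1]C2)C([C@H](NC(c2ccc(cc2)-c2ccccc2)=O)C1)=O`. C3-C6 forms, and no bond is drawn as breaking. C3-C1 drops to a single bond. Read left to right, the step is a six-membered ring closure by an aryl radical on an allyl group.

What stands around these atoms? C6 is the ring carbon that bears the unpaired electron in the reactant, and it lies between the ring carbon with the aminomethyl group and the ring carbon with the amide nitrogen. That nitrogen carries the allyl group, whose terminal carbon is C3. In the product the unpaired electron stands on C1.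

Two things are open. How close do C3 and C6 come at the transition state, and how far has C3-C1 stretched there? The calculation places C3-C6 measuring 2.31 Å at the saddle point, beside C3-C1 measuring 1.35 Å at the transition state. Against what are those lengths to be read? For the double bond the yardstick is C3-C1 measuring 1.33 Å at the path's start. The single bonds to compare with are C3-C1 measuring 1.49 Å at the product end and C3-C6 measuring 1.51 Å at the product end of the path.

For the energies, barriers count from the minimum at the start of the path, in gas-phase free energy (1 atm, 298 K, low modes after Grimme). Behind both geometries and energies stands OrbMol v2, which is a neural network potential. How high is the climb? The step has a barrier of 5.5 kcal/mol. And where does the step finish? It comes out with a reaction energy of -35.7 kcal/mol between the two end minima. A single starting conformer lies behind the barrier. The potential imitates ωB97M-V with def2-TZVPD.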